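What could the forecaster see? The structures, the bonds that change, the level and the medium, and no number of the calculation. The step as drawn is `[N-:7]=[N+:4]=[O:8].COC(=O)O[C:3]1=[CH:5]CCCC1>>COC(=O)O[C@@:3]12CCCC[C@@H:5]1[O:8][N:4]=[N:7]2`. The step drawn here, read from left to right, is a 1,3-dipolar cycloaddition of nitrous oxide to an alkene. Partner A is `[N-:7]=[N+:4]=[O:8]`, which bears N4, N7 and O8, and partner B is `COC(=O)O[C:3]1=[CH:5]CCCC1`, which bears C3 and C5. C3 carries the carbonate oxygen and is joined by a double bond to C5, inside a six-membered ring. Two bonds form, O8-C5 and N7-C3, and a five-membered ring closes onto the six-membered one. All of that can be read off the drawing. What the drawing withholds is how long the new contacts are at the transition state, where that transition state sits along the path, and how high the barrier stands.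

The forecaster reasoned that the strongly held pi system of nitrous oxide should make it a sluggish partner. It judged that the enol oxygen should lower the barrier a bit. It reasoned that the carbonate oxygen on C3 should make C5 the nucleophilic carbon. C3 was thought to take on partial positive character. The forecaster concluded that O8-C5 should be the shorter contact at the transition state. It expected the new quaternary centre at C3 to hold N7-C3 back. Both contacts were expected to stay away from their final lengths, and the transition state should sit in the central region.

Does a single saddle point carry the whole change? The calculation locates one with a single imaginary frequency of 499i cm-1, and along the path the bonds change in one stage. O8-C5 makes up 40% of the stretching of the two forming bonds in the imaginary mode, while N7-C3 makes up 60% of the stretching of the two forming bonds in the imaginary mode.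

How long are the contacts, then? A yardstick comes from the finished ring, with O8-C5 measuring 1.44 Å at the product end of the path and N7-C3 measuring 1.48 Å. For the oxygen end the saddle point has O8-C5 measuring 2.08 Å at the transition state, and the forecast of 2.02 Å for O8-C5 turned out 0.06 Å too short, which counts as a hit. At the nitrogen end the optimised structure has N7-C3 measuring 2.00 Å. The forecast of 2.35 Å for N7-C3 turned out 0.35 Å too long. The guess that O8-C5 would be the shorter contact did not hold.

Lengths alone leave open how much bonding has changed, so a second measure is needed. The bond orders are of Wiberg's kind, in the IAO basis and the charges are IAO charges, at B3LYP-D3(BJ)/def2-SVP. The new contacts show a bond order of 0.35 for O8-C5 at the transition state and a bond order of 0.43 for N7-C3. The bonds they draw on stand at a bond order of 1.39 for O8-N4, a bond order of 1.40 for C5-C3 and a bond order of 2.06 for N7-N4. The two forming bonds have made 41% of their change in bond order on average. Where along the path does that place the saddle point? The blind forecast that the transition state would be central holds: the transition state is central.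

Which pair of frontier orbitals faces the other across the gap? The gap from the HOMO of partner A to the LUMO of partner B at B3LYP-D3(BJ)/def2-SVP, 9.6 eV, is larger than the gap from the HOMO of partner B to the LUMO of partner A at B3LYP-D3(BJ)/def2-SVP, 5.9 eV.

Energies need a stated basis before they can be trusted: unless something else is named, an energy here is a free energy (low modes after Grimme, 1 M) at PBE0-D3(BJ)/def2-TZVP on geometries from B3LYP-D3(BJ)/def2-SVP in the gas phase and a barrier is counted from the complex of the two partners. What does it cost to bring the two partners into this geometry, and what comes back from their contact? The 36.9 kcal/mol of electronic energy to distort partner A, the 13.7 kcal/mol of electronic energy to distort partner B and the electronic interaction energy of -23.8 kcal/mol between them add up to the barrier of 26.8 kcal/mol in electronic energy above the separated molecules at B3LYP-D3(BJ)/def2-SVP in the gas phase.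

Where does the path end? The calculation places a 1.4 kcal/mol reaction energy between the minima at the two ends of the path, in free energy (low modes after Grimme, 1 M) at PBE0-D3(BJ)/def2-TZVP//B3LYP-D3(BJ)/def2-SVP in the gas phase.

One question remains, the height of the climb from the complex. The computed profile has a barrier that comes to 36.0 kcal/mol above the complex of the two partners, in free energy (low modes after Grimme, 1 M) at PBE0-D3(BJ)/def2-TZVP//B3LYP-D3(BJ)/def2-SVP in the gas phase. The blind forecast of 25.0 kcal/mol for the barrier in free energy (low modes after Grimme, 1 M) above the complex of the two partners at PBE0-D3(BJ)/def2-TZVP//B3LYP-D3(BJ)/def2-SVP in the gas phase turned out 11.0 kcal/mol too low.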